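The question: for the step `C=CC[N:9]=[N+:3]=[N-:1].COC(=O)OC[C:4]#[CH:8]>>C=CC[n:9]1[n:3][n:1][cH:8][c:4]1COC(=O)OC`, what does the barrier come to at each level of theory when one level supplies the optimised structures and the others are single points on them?

N9 of the azide chain carries the allyl group, N3 stands in the middle of the chain with the formal positive charge, and N1 stands at its end with the formal negative charge. On the triple bond, C8 carries a hydrogen, and C4 carries a methylene group that leads through oxygen to the methyl carbonate group. The two new bonds are N9-C4 and N1-C8. The drawn product holds a five-membered ring of three nitrogens and two carbons. In that ring the allyl group stands on N9, the methylene group stands on the neighbouring C4, and C8 keeps its hydrogen. The allyl double bond and the carbonate group are drawn alike on both sides.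

As drawn, from left to right, this step is a 1,3-dipolar cycloaddition of an azide to an alkyne.

The saddle point and the minima on both sides were optimised at B3LYP-D3(BJ)/def2-SVP, and every other level here is a single point on those geometries. What does the dispersion term contribute to the barrier? What does each other level do to it, and what barrier stands at each level once those shifts are told? What follows is electronic energy at B3LYP-D3(BJ)/def2-SVP in the gas phase wherever nothing else is named, with each barrier counted from the separated molecules.

Start with the dispersion term: at B3LYP-D3(BJ)/def2-SVP, in electronic energy, the D3(BJ) dispersion term lowers the barrier, counted from the separated molecules, by 9.6 kcal/mol. Turning to the next method, from B3LYP-D3(BJ)/def2-SVP to M06-2X/6-311+G(d,p)//B3LYP-D3(BJ)/def2-SVP the barrier, counted from the separated molecules, rises by 7.5 kcal/mol; both barriers are in electronic energy in the gas phase. For the same method with its other basis set, from B3LYP-D3(BJ)/def2-SVP to M06-2X/def2-TZVP//B3LYP-D3(BJ)/def2-SVP the barrier, counted from the separated molecules, rises by 10.4 kcal/mol; both barriers are in electronic energy in the gas phase. A third method remains, again with two basis sets. With the first of them, from B3LYP-D3(BJ)/def2-SVP to PBE0-D3(BJ)/def2-SVP//B3LYP-D3(BJ)/def2-SVP the barrier, counted from the separated molecules, moves by 0.2 kcal/mol, which counts as about the same; both barriers are in electronic energy in the gas phase. With the second, from B3LYP-D3(BJ)/def2-SVP to PBE0-D3(BJ)/def2-TZVP//B3LYP-D3(BJ)/def2-SVP the barrier, counted from the separated molecules, rises by 5.4 kcal/mol; both barriers are in electronic energy in the gas phase.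

Now the barriers themselves, in the same order. The reference for all these shifts is a barrier in electronic energy above the separated molecules at B3LYP-D3(BJ)/def2-SVP in the gas phase that comes to 8.3 kcal/mol. The same level with the dispersion term taken away gives a barrier in electronic energy above the separated molecules at B3LYP/def2-SVP//B3LYP-D3(BJ)/def2-SVP in the gas phase that comes to 17.9 kcal/mol. The next method brings a barrier in electronic energy above the separated molecules at M06-2X/6-311+G(d,p)//B3LYP-D3(BJ)/def2-SVP in the gas phase that comes to 15.8 kcal/mol. Its other basis set brings a barrier in electronic energy above the separated molecules at M06-2X/def2-TZVP//B3LYP-D3(BJ)/def2-SVP in the gas phase that comes to 18.7 kcal/mol. The third method opens with a barrier in electronic energy above the separated molecules at PBE0-D3(BJ)/def2-SVP//B3LYP-D3(BJ)/def2-SVP in the gas phase that comes to 8.5 kcal/mol. Its second basis set closes the series with a barrier in electronic energy above the separated molecules at PBE0-D3(BJ)/def2-TZVP//B3LYP-D3(BJ)/def2-SVP in the gas phase that comes to 13.7 kcal/mol.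

The product side remains: what energy separates the two sides of the step at each level? On the geometry's own level the calculation finds a -80.7 kcal/mol reaction energy in electronic energy between the separate, relaxed molecules of the two sides at B3LYP-D3(BJ)/def2-SVP in the gas phase. With the dispersion term taken away, the step carries a -70.9 kcal/mol reaction energy in electronic energy between the separate, relaxed molecules of the two sides at B3LYP/def2-SVP//B3LYP-D3(BJ)/def2-SVP in the gas phase. The next method brings a -79.2 kcal/mol reaction energy in electronic energy between the separate, relaxed molecules of the two sides at M06-2X/6-311+G(d,p)//B3LYP-D3(BJ)/def2-SVP in the gas phase, with a -76.2 kcal/mol reaction energy in electronic energy between the separate, relaxed molecules of the two sides at M06-2X/def2-TZVP//B3LYP-D3(BJ)/def2-SVP in the gas phase beside it. The third method closes the series with a -89.7 kcal/mol reaction energy in electronic energy between the separate, relaxed molecules of the two sides at PBE0-D3(BJ)/def2-SVP//B3LYP-D3(BJ)/def2-SVP in the gas phase and a -81.7 kcal/mol reaction energy in electronic energy between the separate, relaxed molecules of the two sides at PBE0-D3(BJ)/def2-TZVP//B3LYP-D3(BJ)/def2-SVP in the gas phase.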